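The forecaster thought at once of a dipole adding across a triple bond. Let us put the structures on the board before we follow that thought any further. For the names we use, partner A is `[CH2-:5]/[N+:3](C)=[CH:2]\C#N`, which bears C2, N3 and C5, and partner B is `[CH:1]#[C:7]COC`, which bears C1 and C7. In partner A the cyano group sits on C2, a methyl group sits on N3, and C5 is a bare methylene end with the formal negative charge. In partner B the end carbon C1 bears only hydrogen, and C7 carries the methoxymethyl group. As drawn, C2-C1 forms and C5-C7 forms, so a ring closes. The product `COCC1=C[C@@H](C#N)N(C)C1` has a five-membered ring with one nitrogen in it.

Now the reasoning from the structures alone. The forecaster reasoned that a dipole of this kind has a high-lying filled orbital, and that this should keep the climb moderate. It thought that the alkyne carries nothing to activate it, so the barrier should not be tiny. The forecaster argued that making two sigma bonds and a ring from a dipole and a triple bond should release a great deal of energy, and that the saddle point should therefore come early, with both new bonds still long. The forecaster pictured the bond to the open end carbon C1 as the one that would run ahead, so C2-C1 was expected to be the shorter contact and C5-C7 the longer one.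

We turn to the optimised saddle point and begin with geometry. On the cyano-bearing side the structure has C2-C1 at 2.49 Å at the transition state. For that contact, the forecast of 2.20 Å for C2-C1 is 0.29 Å shorter than the calculated value. On the methylene side we find C5-C7 at 2.36 Å. The forecast of 2.45 Å for C5-C7 is 0.09 Å longer than the calculated value and counts as a hit. The guess that C2-C1 would be the shorter contact does not hold, however: C5-C7 is the shorter one.

Next we ask how far the bonding has come at that point, and one convention goes on the board: the charges are IAO charges and the bond orders are of Wiberg's kind, in the IAO basis, at B3LYP-D3(BJ)/def2-SVP. In those terms, C2-C1 has made 20% of its change in bond order at the transition state, and C5-C7 has made 23% of its change in bond order. The triple bond of partner B shows a bond order of 2.59 for C1-C7, and inside partner A we read a bond order of 1.39 for C5-N3. As to where the saddle point lies along the path, the blind forecast that the transition state would be early holds: the saddle point is early.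

What remains is the height of the climb, and that needs its own convention: barriers are counted from the complex of the two partners; unless something else is named they are given in electronic energy, in the gas phase, at ωB97M-V/def2-TZVP//B3LYP-D3(BJ)/def2-SVP. The path ends with a reaction energy of -72.7 kcal/mol in electronic energy between the minima at the two ends of the path at ωB97M-V/def2-TZVP//B3LYP-D3(BJ)/def2-SVP in the gas phase. For the climb itself the calculation gives a barrier in electronic energy above the complex of the two partners at ωB97M-V/def2-TZVP//B3LYP-D3(BJ)/def2-SVP in the gas phase that comes to 6.7 kcal/mol. Set against that number, the blind forecast of 13.0 kcal/mol for the barrier in electronic energy above the complex of the two partners at ωB97M-V/def2-TZVP//B3LYP-D3(BJ)/def2-SVP in the gas phase lies 6.3 kcal/mol over the calculated value.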